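`C[Si](C)(C)[C:2]1=[CH:8][CH2:5][C:7](=O)[O:6][C@@H:4]1C>>C[Si](C)(C)/[C:2](=[CH:4]\C)[CH:8]=[CH2:5].O=[C:7]=[O:6]`

`CC(C)[C:2]1=[CH:8][CH2:5][C:7](=O)[O:6][C@H:4]1C>>CC(C)/[C:2]([CH:8]=[CH2:5])=[CH:4]\C.O=[C:7]=[O:6]`

Taken from left to right as drawn, the one reaction is a retro-hetero-Diels-Alder loss of carbon dioxide from a 3,6-dihydro-2-pyranone to a diene and so is the other.

The single change between the two structures is the group on C2: a trimethylsilyl group in the trimethylsilyl member, an isopropyl group in the isopropyl member. On the left-hand side of each reaction stands one molecule, a six-membered ring with one oxygen atom in it. Its ring atoms, in sequence, are C2, C8, C5, C7, O6 and C4; C7 is the carbonyl carbon, and C4 bears a methyl group. On the right-hand side stand two molecules: a diene with the carbon chain C4, C2, C8, C5, and carbon dioxide, built from C7, O6 and the carbonyl oxygen. In both members, C5-C7 and C4-O6 break, and the ring is gone. C5-C8, C2-C4 and O6-C7 each rise to a double bond, and C8-C2 drops to a single bond. On the left-hand side the changed group sits on C2 as a ring carbon of the alkene; on the right-hand side it sits on C2 as an inner carbon of the diene. On each side it stands on an atom whose bonds change, next to C4 and C8, with C5, C7 and O6 further off.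

Reactants and products keep the structures optimised at B3LYP-D3(BJ)/def2-SVP, where their harmonic frequencies are computed as well; a reaction energy is, for both members, the difference between the separate, relaxed molecules of the two sides, left-hand side subtracted from right-hand side; which member has the lower, that is the more negative, reaction energy is said only for differences above 1.0 kcal/mol; neither the level nor the medium changes: each number is a reaction energy at B3LYP-D3(BJ)/def2-SVP in the gas phase; free energy is meant at 298.15 K, with each molecule as an ideal gas at 1 atm; two product molecules have more free motion than the one reactant had, and only the free energy counts that gain of entropy.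

For the reaction energy in electronic energy the calculation returns 9.0 kcal/mol for the trimethylsilyl member and 7.3 kcal/mol for the isopropyl member, so that the isopropyl member lies 1.7 kcal/mol lower.

In free energy the reaction energy of the trimethylsilyl member is -6.2 kcal/mol and that of the isopropyl member -7.8 kcal/mol; the difference comes to 1.6 kcal/mol, and the lower value belongs to the isopropyl member.

Subtracting the trimethylsilyl member's reaction energy from the isopropyl member's gives the energy of a formal exchange: the isopropyl member's reaction forwards, the trimethylsilyl member's backwards.

As the kind of energy changes, the trimethylsilyl member's reaction energy shifts by -15.2 kcal/mol, the isopropyl member's by -15.1 kcal/mol: the difference goes from -1.7 kcal/mol to -1.6 kcal/mol, a change of 0.1 kcal/mol.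

For this class the count runs over 300 pairs, which draw on 247 reactions: the median shift of a reaction energy is 14.4 kcal/mol in size, the median change of a difference 0.5 kcal/mol; eight in ten differences change by 1.2 kcal/mol or less; a lower member can be named in electronic energy in 215 pairs: in free energy the same member is lower in 176, the other in 1, and the call is too close in 38; this pair is part of that count.

Given a further pair from this class, the difference in free energy can be put equal to the one in electronic energy, a rule that is off by 1.2 kcal/mol or less eight times out of ten; of the 215 ranked pairs the ranking survives in 176; for a single reaction energy the median shift is 14.4 kcal/mol, two times the difference's 0.5 kcal/mol or more; the counts compare one setting with the other and give no verdict on the harmonic treatment.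

In this pair the difference changes by 0.1 kcal/mol, within the rule's 1.2 kcal/mol; and the isopropyl member keeps the lower reaction energy from electronic energy to free energy.

How often such an estimate holds was counted on some computed cases of the class; for further cases it may hold less often.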